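Bonds to make and break, read off `C[C:5](=[CH2:9])[C-:6](c1ccccc1)[N+:8](C)=[CH2:7]>>C[C:5]1=[C:6](c2ccccc2)[N:8](C)[CH2:7][CH2:9]1`: C7-C9 is the one new bond, and the other changes are changes of bond type. The step drawn here, read from left to right, is a 1,5-electrocyclisation of a C-vinyl azomethine ylide. On the left sits an open chain, the azomethine ylide, with formal charges on neighbouring atoms: minus on C6, plus on N8. C6 carries a phenyl group and is singly bonded to both C5 and N8. C5 carries a methyl group and is double-bonded to the methylene end C9. N8 carries a methyl group and is double-bonded to the other methylene end, C7. C7 and C9 are the two termini of the chain, and they are the atoms that join. On the right sits a neutral five-membered ring of C5, C6, N8, C7 and C9, one nitrogen and four carbons, with no formal charge anywhere. C5-C9 drops to a single bond. N8-C7 drops to a single bond. C6-C5 rises to a double bond, the one double bond of the ring. N8 ends up a neutral nitrogen with three single bonds, to its methyl group, C6 and C7. A reaction energy is the difference between the reactant and the product, each at its lowest located minimum; one set of geometries, optimised at B3LYP-D3(BJ)/def2-SVP, serves both levels; the comparison is of electronic energies in the gas phase. For this step the calculation gives a reaction energy of -44.1 kcal/mol at B3LYP-D3(BJ)/def2-SVP and of -51.0 kcal/mol at ωB97M-V/def2-TZVP; the shift is -6.9 kcal/mol. Over 169 counted steps of this class, the median shift is -6.9 kcal/mol and eight of ten fall between -8.1 kcal/mol and -4.1 kcal/mol; this step, one of those counted, lies inside that span. For a further step of this class, the class's rule gives that step's reaction energy at ωB97M-V/def2-TZVP as the one at B3LYP-D3(BJ)/def2-SVP less 6.9 kcal/mol, with a margin of 2.8 kcal/mol (how far that span reaches from its median); that margin is on the change of level alone. On this step -44.1 kcal/mol less 6.9 kcal/mol gives -51.0 kcal/mol, which is the value computed at ωB97M-V/def2-TZVP to the tenth; the rule aside, 6.9 kcal/mol separates the value at B3LYP-D3(BJ)/def2-SVP from the value at ωB97M-V/def2-TZVP.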